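Let us put the step on the board: `COC(=O)[C:5]1=[CH:7][C@@H:9]2C[C@H](c3ccco3)[C@H:2]1[O:8][C:4]2=O>>COC(=O)[C:5]1=[CH:2][C@@H](c2ccco2)C[CH:9]=[CH:7]1.O=[C:4]=[O:8]`.

The forecaster thought at once of a ring splitting off carbon dioxide and leaving a cyclohexadiene. As drawn, from left to right, this step is a retro-Diels-Alder loss of carbon dioxide from the bicyclic adduct of a 2-pyrone and an alkene.

Let us walk round the drawing with a finger. C4 is the carbonyl carbon of the lactone and carries O8 and C9. O8 goes on to C2, C2 goes to C5, C5 holds the ester group and a double bond to C7, and C7 closes back to C9. Both rings of the bicycle are six-membered. The furan ring stands on the carbon next to C2, and a methylene carbon links that carbon to C9. Two bonds break, C2-O8 and C9-C4. C5-C2 rises to a double bond, C9-C7 rises to a double bond and C7-C5 drops to a single bond, while O8-C4 rises to a double bond. What remains is a single six-membered ring with the ester group and the furan ring still attached.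

The forecaster reasoned that a released gas molecule and a conjugated diene bearing the ester would give a large driving force, and it thought that this should ease the barrier in spite of the two breaking bonds. The forecaster also thought that conjugation with the ester should stabilise the developing diene. The ester group beside C2 should make positive character at C2 unwelcome. The forecaster reasoned that cleavage at C9 would be helped because the departing carbon C4 could accept electron density into its oxygens. The forecaster expected C9-C4 to be the more stretched of the two at the saddle point, and it expected C2-O8 to be somewhat less extended. The forecaster pictured both bonds partly broken and the diene partly formed, and it concluded that the transition state would be central.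

We now take the questions in the order a colleague at the board would ask them: how high, how long, how far. Energies open the account. The level is ωB97M-V/def2-TZVP//B3LYP-D3(BJ)/def2-SVP in the gas phase and the energies are given in electronic energy, unless something else is named; a barrier is counted from the reactant at its lowest located minimum. For the two sides of the arrow the calculation has a reaction energy in electronic energy between the separate, relaxed molecules of the two sides at ωB97M-V/def2-TZVP//B3LYP-D3(BJ)/def2-SVP in the gas phase that comes to -0.6 kcal/mol. At this level, and in electronic energy, the driving force is smaller than the forecaster expected. Now the height of the saddle point. In the calculation, the barrier in electronic energy above the reactant at its lowest located minimum in the gas phase, always with the saddle point and the minima on both sides as optimised at B3LYP-D3(BJ)/def2-SVP, comes to 34.0 kcal/mol at B3LYP-D3(BJ)/def2-SVP, 30.3 kcal/mol at B3LYP-D3(BJ)/def2-TZVP, 40.2 kcal/mol at M06-2X/def2-TZVP, 41.1 kcal/mol at ωB97X-D/def2-SVP and 40.2 kcal/mol at ωB97M-V/def2-TZVP. The blind forecast of 30.0 kcal/mol for the barrier in electronic energy above the reactant at its lowest located minimum at ωB97M-V/def2-TZVP//B3LYP-D3(BJ)/def2-SVP in the gas phase lies 10.2 kcal/mol under the calculated value.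

Next, the surroundings of the molecule. Going from the gas phase to the SMD (solvation model based on density) continuum model of acetonitrile at B3LYP-D3(BJ)/def2-SVP, in electronic energy, moves the barrier, counted from the reactant at its lowest located minimum, by 0.6 kcal/mol, which counts as about the same. And going from the gas phase to the SMD (solvation model based on density) continuum model of toluene at B3LYP-D3(BJ)/def2-SVP, in electronic energy, moves the barrier, counted from the reactant at its lowest located minimum, by 0.3 kcal/mol, which counts as about the same.

Back to the two bonds that break. On the carbon-carbon side the optimised structures have C9-C4 at 1.53 Å at the reactant end of the path and C9-C4 at 1.82 Å at the transition state. The forecast of 2.25 Å for C9-C4 is 0.43 Å longer than the calculated value. The oxygen side carries C2-O8 at 1.44 Å at the reactant end of the path and C2-O8 at 2.16 Å at the transition state. The forecast of 2.05 Å for C2-O8 is 0.11 Å shorter than the calculated value and counts as a hit. The forecast that C9-C4 would be the more stretched bond does not hold: C2-O8 is stretched further.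

Now the electrons. For these, by bond order is meant the Wiberg bond order in the IAO basis, by charge the IAO charge, at B3LYP-D3(BJ)/def2-SVP. The bond order of C2-O8 at the transition state, 0.27, is smaller than that of C9-C4, 0.55. Around the ring the saddle point has a C9-C7 bond order of 1.30 at the transition state, a C5-C2 bond order of 1.37 and a C7-C5 bond order of 1.38. The departing unit has an O8-C4 bond order of 1.52.

As for the shape of the path, the path runs in one stage. Along the path C9-C4 lags behind C2-O8. C9-C4 has covered 41% of the way to its product bond order at the transition state, and C2-O8 has covered 70% of the way to its product bond order. On average the two breaking bonds stand at 56% of their change in bond order, with a synchronicity of 0.73 at the transition state. The blind forecast that the transition state would be central holds: the saddle point is central.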